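At the reactant end of the path lies the N-acyl aminimide `COCC[CH2:6][C:4](=[O:2])[N-:7][N+:1](C)(C)C`. Its acyl carbon C4 carries the doubly bonded oxygen O2, the methylene carbon C6 of a methoxypropyl chain and the formally anionic nitrogen N7. N7 is bonded in turn to N1, a formally cationic nitrogen with three methyl groups, and the two formal charges cancel in a neutral molecule. The step as drawn is `COCC[CH2:6][C:4](=[O:2])[N-:7][N+:1](C)(C)C>>COCC[CH2:6][N:7]=[C:4]=[O:2].C[N:1](C)C`. As drawn, from left to right, this step is a Curtius-type rearrangement of an N-acyl aminimide, the carbon group passing from the acyl carbon to nitrogen as the tertiary amine leaves.

Comparing the two sides of the arrow, C6-N7 forms, and C6-C4 and N7-N1 break. C4-N7 rises to a double bond in the product `COCC[CH2:6][N:7]=[C:4]=[O:2]`, which holds C4 between N7 and O2 and carries the methoxypropyl chain on N7. The other product, `C[N:1](C)C`, carries N1 with its three methyl groups. Both products are neutral, so the formal charges on N7 and N1 are gone. C6 and N7 are both bonded to C4 in the reactant, so the chain moves across one atom.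

What follows is electronic energy at B3LYP-D3(BJ)/def2-SVP in the gas phase, with each barrier counted from the minimum at the reactant end of the path, wherever nothing else is named. Bond orders are Wiberg bond orders in the IAO basis. C6, N7 and N1 are the atoms to watch on the path. At 4% of the stretch of the path in which the bonds change, the electronic energy at B3LYP-D3(BJ)/def2-SVP in the gas phase is 11.2 kcal/mol above the minimum at the reactant end of the path, with C6-N7 at 2.34 Å (bond order 0.03), C6-C4 at 1.56 Å (0.91), N7-N1 at 1.67 Å (0.81).

Where does the transition state lie? The transition state lies at 47% of the stretch of the path in which the bonds change. For this saddle point, the calculation gives a barrier that comes to 32.6 kcal/mol above the minimum at the reactant end of the path, in electronic energy at B3LYP-D3(BJ)/def2-SVP in the gas phase. Beside it stands a barrier that comes to 36.6 kcal/mol above the minimum at the reactant end of the path, in electronic energy at ωB97M-V/def2-TZVP//B3LYP-D3(BJ)/def2-SVP in the gas phase.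

How far have the forming and breaking bonds come at that saddle point? Early or late is judged here by the bond orders: on average the three forming and breaking bonds have come 53% of their way at the transition state (early under 40%, late over 60%), which makes it central; the place on the way, in per cent of the stretch, is a second measure. The path runs in one stage.

Do the bonds change together, or one after the other? Along the path N7-N1 changes before C6-N7, and along the path N7-N1 changes before C6-C4. How does N7-N1 stand against C6-N7 and C6-C4 at the transition state? At the transition state, C6-N7 is less advanced than N7-N1, and N7-N1 is further along than C6-C4 at the transition state.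

Beyond the barrier, C6, N7 and N1 come into view again. At 99% of the stretch of the path in which the bonds change, the electronic energy at B3LYP-D3(BJ)/def2-SVP in the gas phase is 3.8 kcal/mol below the minimum at the reactant end of the path, with C6-N7 at 1.51 Å (bond order 0.89), C6-C4 at 2.11 Å (0.06), N7-N1 at 2.77 Å (0.01). The path goes on beyond the point at 99% of that stretch: the energy there is still 24.1 kcal/mol above the minimum at the product end of the path. For the step as a whole, the calculation gives a -27.9 kcal/mol reaction energy between the minima at the two ends of the path, in electronic energy at B3LYP-D3(BJ)/def2-SVP in the gas phase.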